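The bond to be made in `CCC[C:7]([CH:8]=[CH2:4])=[N+:2]=[N-:1]>>CCC[C:7]1=[CH:8][CH2:4][N:1]=[N:2]1` is C4-N1, which joins the terminal nitrogen to the methylene end of the vinyl group. C4-C8 and C7-N2 drop to single bonds and C8-C7 rises to a double bond. The step drawn here, read from left to right, is a 1,5-electrocyclisation of a vinyldiazo compound to a 3H-pyrazole. In the reactant `CCC[C:7]([CH:8]=[CH2:4])=[N+:2]=[N-:1]`, C7 carries the propyl chain, the vinyl group and the diazo unit, with the formal positive charge on N2 and the formal negative charge on N1. C8 bears one hydrogen, and C4 bears two. The drawing shows no bond broken outright. The product `CCC[C:7]1=[CH:8][CH2:4][N:1]=[N:2]1` has a new five-membered ring of C7, C8, C4, N1 and N2, and it carries no formal charges. C4 is now a ring methylene bonded to N1.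
The geometries come from B3LYP-D3(BJ)/def2-SVP; the barriers, electronic energies in the gas phase, count from the reactant at its lowest located minimum. Between M06-2X/def2-TZVP and ωB97M-V/def2-TZVP this step's barrier moves by -3.7 kcal/mol: from 28.6 kcal/mol to 24.9 kcal/mol. The 65 steps of its class computed alike show -3.4 kcal/mol in the median for that change, eight of ten between -3.8 kcal/mol and -3.0 kcal/mol: this step lies inside that span. Take the barrier at M06-2X/def2-TZVP of a next step computed alike and add the median of its class; the barrier at ωB97M-V/def2-TZVP should lie within 0.4 kcal/mol of that: of the steps counted, eight of ten or more bear that out. Taken as it is, this step's barrier at M06-2X/def2-TZVP misses the one at ωB97M-V/def2-TZVP by 3.7 kcal/mol; adding the median gives 25.2 kcal/mol and leaves 0.3 kcal/mol: within the allowance. This step is itself among the 65 steps counted.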